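Student: What happens in `Cc1c(C)c2ccc(OC[C@@H](c3ccccc3)[OH:1])cc2oc1=O.CN(C)c1cc[n+:5]([C:3](C)=O)cc1.C[C:9](=O)[O-:4]>>Cc1c(C)c2ccc(OC[C@@H](c3ccccc3)[O:1][C:3](C)=O)cc2oc1=O.C[C:9](=O)[OH:4].CN(C)c1cc[n:5]cc1`, and what is the barrier?

Tutor: The forecaster pictured the three partners as a tight ion pair held by charge attraction in the gas phase. The forecaster had the structures, the changing bonds, the method and what was asked, and no number. Let us read the drawing with the same eyes. The step is an acyl transfer from an acyl pyridinium ion to an alcohol, with a carboxylate taking the proton.

The substrate carries its hydroxyl group on the carbon that bears the phenyl ring, with H1 on O1. In the acetyl dimethylaminopyridinium, the acetyl carbon C3 sits on the ring nitrogen N5, which bears the positive charge. The acetate bears its negative charge on O4. Comparing the two sides of the drawing, O1-C3 forms and H1-O4 forms, while C3-N5 breaks and O1-H1 breaks.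

Now for the height of the barrier. The forecaster reasoned that the ions must reorganise, and that this should cost energy. It argued that acetate would be a strong base in the gas phase. The hydroxyl proton should then be largely transferred as O1 reaches C3. That should give the attacking oxygen the strength of an alkoxide, which should keep the barrier down. The forecaster also thought the dimethylamino group would make the carbonyl somewhat less electrophilic. The forecaster guessed a single figure for the barrier.

The same reasoning reached the two bonds at C3. The forecaster judged that a good leaving group would mean a substantially stretched C3-N5 bond at the saddle point. It also reasoned that the nearly formed alkoxide would bind tightly to the activated carbon, and that O1-C3 would be fairly advanced there. The forecaster guessed one length for each of these bonds.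

Let us turn to what the calculation gives. Both energies and geometries were produced by a neural network potential named OrbMol v2. The potential was trained to match ωB97M-V/def2-TZVPD. Each electronic energy carries a correction from a small network taught on like steps at the potential's target DFT level. The scale is gas-phase electronic energy, from the starting minimum; in that minimum the molecules form one complex. For the step as a whole, the computation finds a -4.1 kcal/mol reaction energy between the two end minima, the products lying together as one complex. For the height you asked about, it finds a barrier that comes to 20.3 kcal/mol. The blind guess of 11.0 kcal/mol for the barrier turned out 9.3 kcal/mol too low. The barrier is counted from a single arrangement and conformer of the partners, and a lower one is not ruled out.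

Take the proton between O1 and O4. The hydroxyl group shows O1-H1 measuring 1.01 Å in the path's first minimum, and the saddle point has O1-H1 of length 1.23 Å at the saddle point. On the acetate side, the transition state has H1-O4 measuring 1.19 Å in the transition structure, and the product has H1-O4 measuring 0.98 Å at the product end. Wiberg bond orders come from GFN2-xTB. The two bonds to the proton carry a bond order of 0.38 for O1-H1 at the transition state and a bond order of 0.46 for H1-O4. Within the acetate, the saddle point has a bond order of 1.29 for C9-O4.

Now look at C3, on its oxygen side. The ester in the product has O1-C3 at 1.37 Å at the product end, and the saddle point has O1-C3 of length 2.15 Å in the transition structure. The guess of 1.70 Å for O1-C3 lay 0.45 Å too short. The same picture carries a bond order of 0.23 for O1-C3.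

That leaves the nitrogen side of C3. The saddle point carries a bond order of 0.83 for C3-N5. The reactants show C3-N5 of length 1.47 Å at the reactant end of the path, and the computed saddle point shows C3-N5 at 1.52 Å at the saddle. The forecast of 1.95 Å for C3-N5 was 0.43 Å too long. Zero-point energy is not part of the electronic energies, while a hydrogen moves in this step. The path ends with the pyridine off the carbon, and a shallow adduct in between cannot be ruled out at the reference level.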